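`CC(=O)[C:6](C)=[N+:7]=[N-:5].COC[C:3]#[N:4]`

C6 of `CC(=O)[C:6](C)=[N+:7]=[N-:5]` is the diazo carbon: it carries a methyl group and an acetyl group, and its chain runs on through N7, with a formal plus charge, to N5, with a formal minus charge. C3 of `COC[C:3]#[N:4]` is the cyano carbon, triple-bonded to N4, and it carries a methylene group that holds a methoxy group. The step as drawn is `CC(=O)[C:6](C)=[N+:7]=[N-:5].COC[C:3]#[N:4]>>COC[C:3]1=[N:4][N:5]=[N:7][C@@:6]1(C)C(C)=O`. The step drawn here, read from left to right, is a 1,3-dipolar cycloaddition of a diazo compound to a cyano group. Two bonds form: C6-C3 joins the diazo carbon to the cyano carbon, and N5-N4 joins the end nitrogen of the diazo chain to the cyano nitrogen. C3-N4 drops to a double bond, and C6-N7 drops to a single bond. New in `COC[C:3]1=[N:4][N:5]=[N:7][C@@:6]1(C)C(C)=O` is a five-membered ring of C3, N4, N5, N7 and C6, with three nitrogens in a row and with formal charges gone. C6 now bears four single bonds, to C3, N7, the methyl group and the acetyl group, and the drawing gives it one defined configuration. Barriers from the separated molecules, in electronic energy, in the gas phase, on geometries optimised at B3LYP-D3(BJ)/def2-SVP. The barrier of this step: 18.4 kcal/mol at B3LYP-D3(BJ)/def2-SVP; 22.4 kcal/mol at B3LYP-D3(BJ)/def2-TZVP; the move, +4.0 kcal/mol. In its class the 57 steps computed alike have a median move of +3.5 kcal/mol; between +2.4 kcal/mol and +7.0 kcal/mol fall eight of ten moves: this step lies inside that span. The class's median added to the barrier at B3LYP-D3(BJ)/def2-SVP estimates the barrier at B3LYP-D3(BJ)/def2-TZVP for a next step computed alike, 3.5 kcal/mol being the allowance: in eight of ten cases or more a counted step stayed within the allowance. The bare distance between this step's two barriers is 4.0 kcal/mol; the sum with the median, 21.9 kcal/mol, is 0.5 kcal/mol off, within the allowance. None of the 57 steps counted is this step.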